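Which bonds have to break to take the left side of `COC(=O)[C:3]1=[C:7](Cl)[O:10][C:1](=[O:8])[C:9]1=[O:6]>>COC(=O)[C:3]([C:7](Cl)=[O:10])=[C:9]=[O:6].[C-:1]#[O+:8]` to its right side, and what is each molecule?

The step drawn here, read from left to right, is a loss of carbon monoxide from a furan-2,3-dione to an alpha-oxoketene.

Two bonds break, O10-C1 and C1-C9, and both of them end at C1. No new bond joins atoms that stand apart on the left. The reactant is a five-membered ring with one oxygen among its ring atoms. From that oxygen, O10, the ring runs to C1, a carbonyl carbon bearing O8, then to C9, a carbonyl carbon bearing O6, then to C3, which carries the methyl ester group, and on to C7, which carries the chlorine and is bonded to O10. C3 and C7 share the ring's carbon-carbon double bond.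

The right side has two molecules. One is carbon monoxide, made of C1 and O8, drawn with a triple bond and with a formal minus charge on C1 and a formal plus charge on O8. The other is an open chain built around C3. C7-O10 rises to a double bond, and C7 is now the carbon of an acid chloride group. C3-C7 drops to a single bond. C3-C9 rises to a double bond, and this makes C3, C9 and O6 the ketene unit.

The geometries come from B3LYP-D3(BJ)/def2-SVP and stay the same at both levels; the comparison is of electronic energies in the gas phase; reaction energies are differences between the separate, relaxed molecules of the two sides.

This step's reaction energy is 6.5 kcal/mol at B3LYP-D3(BJ)/def2-SVP and 1.7 kcal/mol at ωB97M-V/def2-TZVP; the shift is -4.8 kcal/mol.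

For this class (350 counted steps), the shift has a median of -8.0 kcal/mol, eight of ten from -8.7 kcal/mol to -6.3 kcal/mol; this step is among those counted and lies over that span.

On a further step of the class, the class's rule gives that step's reaction energy at ωB97M-V/def2-TZVP as the one at B3LYP-D3(BJ)/def2-SVP less 8.0 kcal/mol; 1.7 kcal/mol is the margin, that span's farthest reach from its median; the margin is on the shift between the two levels alone, not on how accurate either level is.

On this step: 6.5 kcal/mol less 8.0 kcal/mol gives -1.5 kcal/mol, against 1.7 kcal/mol at ωB97M-V/def2-TZVP, 3.2 kcal/mol away, outside the margin.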